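Follow the step `FC(F)[C:9]#[N+:6][S-:4].C[C:8](C)=[CH:3]c1ccco1>>C[C:8]1(C)[S:4][N:6]=[C:9](C(F)F)[C@@H:3]1c1ccco1` from its reactant end to its product end, and state where its transition state lies and how high it stands.

Two bonds have to be made, C9-C3 and S4-C8. As drawn, no bond is broken outright: C9-N6 goes from a triple bond to a double bond, and C3-C8 drops to a single bond. In `FC(F)[C:9]#[N+:6][S-:4]` the heavy atoms of the reacting unit run in a chain from C9 through N6 to S4. C9 carries the difluoromethyl group, N6 bears the formal positive charge, and the terminal atom S4 bears the formal negative charge. In `C[C:8](C)=[CH:3]c1ccco1` the double bond joins C3 and C8. C3 holds one hydrogen and the furan ring, and C8 holds two methyl groups. The new bonds tie the two ends of the chain to the two alkene carbons: C9 goes to the carbon with the furan ring, and S4 goes to the carbon with the two methyl groups.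

The product, `C[C:8]1(C)[S:4][N:6]=[C:9](C(F)F)[C@@H:3]1c1ccco1`, holds a new ring of five atoms. In that ring S4 is bonded to N6 and C8, N6 is double-bonded to C9, and C3 stands between C9 and C8, with a stereocentre at C3 as drawn.

The step drawn here, read from left to right, is a 1,3-dipolar cycloaddition of a nitrile sulfide to an alkene.

Now the path. Barriers are counted from the complex of the two partners; unless something else is named they are given in electronic energy, in the gas phase, at B3LYP-D3(BJ)/def2-SVP. The bond orders are of Wiberg's kind, in the IAO basis.

The pairs of atoms to watch are C9 with C3 and S4 with C8. 2% into the stretch of the path in which the bonds change, the electronic energy at B3LYP-D3(BJ)/def2-SVP in the gas phase stands at 8.3 kcal/mol above the complex of the two partners; C9-C3 is 2.58 Å long (bond order 0.05), S4-C8 is 3.08 Å long (0.05).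

Where does the transition state lie? The transition state lies at 31% of the stretch of the path in which the bonds change. Judged by how far the bond changes have come, the transition state is early.

How high is this barrier? The calculation gives a barrier of 13.4 kcal/mol in electronic energy above the complex of the two partners at B3LYP-D3(BJ)/def2-SVP in the gas phase, and beside it a barrier of 15.7 kcal/mol in electronic energy above the complex of the two partners at ωB97M-V/def2-TZVP//B3LYP-D3(BJ)/def2-SVP in the gas phase. The path runs in one stage.

Beyond the transition state, the atoms to look at are again C9 and C3, S4 and C8. 99% into the stretch of the path in which the bonds change, the electronic energy at B3LYP-D3(BJ)/def2-SVP in the gas phase stands at 25.1 kcal/mol below the complex of the two partners; C9-C3 is 1.55 Å long (bond order 0.94), S4-C8 is 2.12 Å long (0.84).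

At 99% of that stretch the path is not yet at its end: the energy there lies 9.8 kcal/mol above the minimum at the product end of the path. The step has a reaction energy in electronic energy between the minima at the two ends of the path at B3LYP-D3(BJ)/def2-SVP in the gas phase that comes to -34.9 kcal/mol. With the geometries unchanged, a better level, ωB97M-V/def2-TZVP, gives this step a reaction energy of -47.7 kcal/mol.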